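In `Cc1ccc([C:5](=[O:8])[CH:1]=[C:9]=[O:6])cc1.CO[C:10]#[CH:2]>>CO[c:10]1[o:8][c:5](-c2ccc(C)cc2)[cH:1][c:9](=[O:6])[cH:2]1` the two bonds to make are O8-C10 and C9-C2, and every other change is a change of bond order between atoms already joined. As drawn, from left to right, this step is a [4+2] cycloaddition of an alpha-oxoketene with an alkyne to a 4H-pyran-4-one.

So what are you looking at? The partner on the left, `Cc1ccc([C:5](=[O:8])[CH:1]=[C:9]=[O:6])cc1`, is the alpha-oxoketene. Read it from the aromatic end: a phenyl ring with a methyl group para to C5, then C5 itself, a carbonyl carbon double-bonded to O8, then C1, which carries one hydrogen, then C9, double-bonded to C1 on one side and to O6 on the other. C1, C9 and O6 are the ketene unit; C5 and O8 are the ketone next to it. The partner on the right, `[CH:2]#[C:10]OC`, is the alkyne. Its carbons C10 and C2 are joined by a triple bond, C10 bears a methoxy group through that group's oxygen, and C2 bears one hydrogen.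

Which end meets which? O8, the ketone oxygen, goes to C10, the alkyne carbon with the methoxy group. C9, the middle carbon of the ketene, goes to C2, the alkyne carbon with the hydrogen.

Now count the product, `CO[c:10]1[cH:2][c:9](=[O:6])[cH:1][c:5](-c2ccc(C)cc2)[o:8]1`: it has a six-membered ring with one oxygen in it. Going round that ring, you pass O8, C5, C1, C9, C2 and C10, and then you are back at O8.

What becomes of the old bonds? Write the ring with localised bonds and you can read them off. O8-C5 drops to a single bond. C5-C1 gains double-bond character. C1-C9 drops to a single bond. C10-C2, a triple bond in the alkyne, is a double bond in the ring.

And what do the reacting atoms carry into the product? C5 keeps the methylphenyl ring, and C10 keeps the methoxy group. C1 and C2 each keep their hydrogen. O6 stays on C9 as the carbonyl oxygen of the ring.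

How far a bond has come means the share that it has made of its change in Wiberg bond order between the path's two ends; energies are electronic, at B3LYP-D3(BJ)/def2-SVP, in the gas phase, counted from the complex of the two partners. 9.8 kcal/mol up to the saddle point, -67.7 kcal/mol from end to end of the path. At the saddle point O8-C10 measures 2.64 Å (bond order 0.03) and C9-C2 measures 2.10 Å (bond order 0.31). At the saddle point the two forming bonds have come 15% of their way on the mean; its class, 102 steps computed alike, has a median of 24%, with eight of ten from 15% to 27%: this step lies at the lower edge of that span, within a point of its end. Of these steps the half with a reaction energy of -58.8 kcal/mol or under has its saddle points at a median of 21%, the other half at 26%: in this class the bonds have come less far at the saddle points of the more downhill steps; this step is of the more downhill half. Three classes computed alike, in the order of their median reaction energies, each with that median and with the median of how far the bonds have come at its saddle points: this step's own class, 102 steps: -58.8 kcal/mol, 24%; 56 steps of the kind a 1,3-shift of a silyl group from carbon to oxygen: -7.7 kcal/mol, 54%; 68 steps of the kind an ester pyrolysis (syn elimination of an acid from a carboxylic or carbonic ester): +9.2 kcal/mol, 53%. Of every 100 steps of this step's class 0 have the bond in O8-C10's place further along at the saddle point, 81 the one in C9-C2's place, and in 19 the two are level or no call can be made; in this step C9-C2 is the further along. On a next step of this step's class allow for 9 points to either side of the class's median: eight of ten or more of its steps lie within that; less far the more downhill that next step is.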